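`CCO[C:8]1=[C:9](OC)[CH2:1][S:6](=O)(=O)[CH2:4]1>>CCO[C:8]([C:9](OC)=[CH2:1])=[CH2:4].O=[S:6]=O`

`COC(=O)[C:8]1=[C:9](OC)[CH2:1][S:6](=O)(=O)[CH2:4]1>>COC(=O)[C:8]([C:9](OC)=[CH2:1])=[CH2:4].O=[S:6]=O`

Each of the two reactions drawn here, read from left to right, is a cheletropic loss of sulfur dioxide from a 3-sulfolene to a diene.

A single group separates the two reactions: C8 bears an ethoxy group, bonded through its oxygen, in the ethoxy member, and a methoxycarbonyl group, bonded through its carbonyl carbon, in the methoxycarbonyl member. Each reactant is a five-membered ring of one sulfur atom and four carbon atoms. The sulfur carries two oxygen atoms, and the ring double bond joins C8 to C9. C9 bears a methoxy group in both members, and C1 and C4 are methylene carbons, each bonded to S6. In both reactions the bonds C1-S6 and C4-S6 break, and no bond forms between atoms that were unbonded. C1-C9 rises to a double bond, C8-C4 rises to a double bond, and C9-C8 drops to a single bond. The varied group therefore stands on an atom whose carbon-carbon bonds change: C8 holds no bond to S6, and it is joined to C4, which does. The products of each reaction are sulfur dioxide, made up of S6 and its two oxygen atoms, and an open-chain diene with the carbon sequence C1, C9, C8, C4 and methylene ends at C1 and C4.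

Either member's barrier starts from the reactant at its lowest located minimum; one set of geometries, from B3LYP-D3(BJ)/def2-SVP, serves both levels; electronic energy and the gas phase apply to every barrier here; gaps of 1.0 kcal/mol or less are left uncalled.

At B3LYP-D3(BJ)/def2-SVP one finds a barrier of 16.9 kcal/mol for the ethoxy member and of 20.0 kcal/mol for the methoxycarbonyl member, a gap of 3.1 kcal/mol with the ethoxy member as the lower.

For the ethoxy member the barrier at B3LYP-D3(BJ)/def2-TZVP is 23.7 kcal/mol, for the methoxycarbonyl member it is 25.5 kcal/mol: the two lie 1.8 kcal/mol apart, and the ethoxy member has the lower barrier.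

The ethoxy member's barrier moves by +6.8 kcal/mol from B3LYP-D3(BJ)/def2-SVP to B3LYP-D3(BJ)/def2-TZVP, the methoxycarbonyl member's by +5.5 kcal/mol: the gap (the methoxycarbonyl member's barrier less the ethoxy member's) goes from +3.1 kcal/mol to +1.8 kcal/mol and so moves by 1.3 kcal/mol.

For the 397 pairs counted in this class, which 293 reactions make up, a single barrier moves by a median of 5.1 kcal/mol, the gap of a pair by a median of 0.5 kcal/mol, signs left aside; eight of ten gaps stay within 1.2 kcal/mol; where the gap is called at B3LYP-D3(BJ)/def2-SVP, in 225 pairs, the order holds at B3LYP-D3(BJ)/def2-TZVP in 183, turns in none and is too close to call in 42; this pair is among those counted.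

As for a further pair of this class, the estimate of the gap at B3LYP-D3(BJ)/def2-TZVP is the gap at B3LYP-D3(BJ)/def2-SVP, to within 1.2 kcal/mol in eight cases of ten; the barriers themselves move at least twice as far: 5.1 kcal/mol in the median against 0.5 kcal/mol; these numbers are on the change of level alone, not on how true either level is.

Worked on this pair: a move of 1.3 kcal/mol, beyond the allowance of 1.2 kcal/mol; the ethoxy member has the lower barrier at B3LYP-D3(BJ)/def2-SVP and at B3LYP-D3(BJ)/def2-TZVP alike: the order holds.

How often such an estimate holds was counted on some computed cases of the class; for further cases it may hold less often.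

On the same geometries the more reliable ωB97M-V/def2-TZVP gives barriers of 32.6 kcal/mol for the ethoxy member and 33.6 kcal/mol for the methoxycarbonyl member.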